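`C[SiH:9](C)[CH2:7][C:2](C1CCCC1)=[O:1]`

Si9 carries two methyl groups and a hydrogen, and its fourth bond goes to C7. C7 is a methylene, joined on its other side to the carbonyl carbon C2. C2 carries the cyclopentyl ring and its double bond to O1. On the right-hand side Si9 sits on O1, O1 sits on C2, and C2 has a double bond to C7.

The step as drawn: `C[SiH:9](C)[CH2:7][C:2](C1CCCC1)=[O:1]>>C[SiH:9](C)[O:1][C:2](C1CCCC1)=[CH2:7]`

The step drawn here, read from left to right, is a 1,3-shift of a silyl group from carbon to oxygen.

So Si9-O1 forms and Si9-C7 breaks. In the drawing, C7-C2 rises to a double bond and C2-O1 drops to a single bond.

The forecaster reasoned that silicon would readily expand its coordination. The forecaster pictured the oxygen attacking silicon while the silicon-carbon bond parted. Si9-O1 should form ahead of the Si9-C7 break, since silicon would accept the oxygen early. The whole shift should run in one stage. The transition state should be central. The forecaster judged the shift accessible but costly in bond breaking, and it reasoned that the strong silicon-oxygen bond would supply the driving force.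

Now the path, with the conventions noted once for later: barriers are counted from the minimum at the reactant end of the path; unless something else is named they are given in electronic energy, in the gas phase, at B3LYP-D3(BJ)/def2-SVP. The charges are IAO charges and the bond orders are of Wiberg's kind, in the IAO basis.

The bonds to watch are Si9-O1 and Si9-C7, and at 50% of the stretch of the path in which the bonds change the electronic energy at B3LYP-D3(BJ)/def2-SVP in the gas phase is 31.4 kcal/mol above the minimum at the reactant end of the path, with Si9-O1 at 2.02 Å (bond order 0.35), Si9-C7 at 2.18 Å (0.52).

Where does the transition state lie? The transition state lies at 59% of the stretch of the path in which the bonds change. The blind forecast that the transition state would be central holds: the two forming and breaking bonds have made 55% of their change in bond order at the transition state, on average: by that measure (under 40% early, over 60% late) it is central; where it lies on the way, in per cent of the stretch, is another measure.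

Do the two silicon bonds change together or one after the other? Si9-O1 is half changed at 55% of the stretch of the path in which the bonds change, and Si9-C7 is half changed at 57% of that stretch. Si9-O1 and Si9-C7 are about equally far along at the transition state. The blind forecast that Si9-O1 would change before Si9-C7 along the path stays open: the calculation does not settle it.

How high is the climb? The calculation gives a barrier in electronic energy above the minimum at the reactant end of the path at ωB97M-V/def2-TZVP//B3LYP-D3(BJ)/def2-SVP in the gas phase that comes to 29.0 kcal/mol. Beside it stands a barrier in electronic energy above the minimum at the reactant end of the path at B3LYP-D3(BJ)/def2-SVP in the gas phase that comes to 32.7 kcal/mol. The blind forecast of 32.0 kcal/mol for the barrier in electronic energy above the minimum at the reactant end of the path at B3LYP-D3(BJ)/def2-SVP in the gas phase was 0.7 kcal/mol too low, which counts as a hit.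

On the shape of the profile, the blind forecast that the path would run in one stage holds: the path runs in one stage.

Then back to Si9 and its two bonds: at 99% of the stretch of the path in which the bonds change the electronic energy at B3LYP-D3(BJ)/def2-SVP in the gas phase is 12.5 kcal/mol above the minimum at the reactant end of the path, with Si9-O1 at 1.76 Å (bond order 0.71), Si9-C7 at 2.73 Å (0.04).

At 99% of that stretch the path is not yet at its end: the energy there lies 19.9 kcal/mol above the minimum at the product end of the path. The calculation puts the whole step at a -7.4 kcal/mol reaction energy in electronic energy between the minima at the two ends of the path at B3LYP-D3(BJ)/def2-SVP in the gas phase.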